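The forecaster thought first of how reactive the left-hand molecule should be, and of the nitro group that should pull on the triple bond of the other. The drawing is this: `C[C:3]#[N+:2][CH2-:5].O=[N+]([O-])c1ccc([C:1]#[CH:6])cc1>>C[C:3]1=[N:2][CH2:5][C:1](c2ccc([N+](=O)[O-])cc2)=[CH:6]1`. The step drawn here, read from left to right, is a 1,3-dipolar cycloaddition of a nitrile ylide to an alkyne. Partner A is `[CH2-:5][N+:2]#[C:3]C`, which bears N2, C3 and C5, and partner B is `[CH:6]#[C:1]c1ccc([N+](=O)[O-])cc1`, which bears C1 and C6. In partner A a methyl group is joined to C3, N2 stands in the middle of the chain, and C5 is a methylene end with a formal negative charge. In partner B the aryl ring with its nitro group is joined to C1, and C6 is the terminal alkyne carbon that carries a hydrogen. The new bonds are C3-C6 and C5-C1. Two bonds form, and the product holds a ring of five atoms.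

From there the forecaster reasoned that partner A would have a high-lying filled orbital centred on C5, but probably mistook the end, since in such a nitrile ylide that orbital is usually largest on the nitrile carbon, C3. The nitroaryl group should lower the empty orbital of the alkyne. That pairing should let partner A feed electrons to partner B, and it should keep the barrier down. C5 was thought to be the end that attacks. The forecaster mistakenly reasoned that C1 would be the better target, since the nitroaryl system should support the incoming electrons there; in fact such an acceptor makes the far carbon, C6, the electrophilic end. The forecaster expected C5-C1 to be the shorter of the two new bonds at the transition state, and C3-C6 should trail it. The forecaster reasoned that a step releasing a great deal of energy should resemble the separated partners at its transition state, and it judged the position early.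

Now for the calculation, beginning with the orbitals. It places the HOMO of partner A at -5.3 eV at B3LYP-D3(BJ)/def2-SVP and the LUMO of partner B at -2.8 eV at B3LYP-D3(BJ)/def2-SVP. Across the two partners, the gap from the HOMO of partner A to the LUMO of partner B at B3LYP-D3(BJ)/def2-SVP, 2.5 eV, is smaller than the gap from the HOMO of partner B to the LUMO of partner A at B3LYP-D3(BJ)/def2-SVP, 7.2 eV. For the energies, here the level is B3LYP-D3(BJ)/def2-TZVP//B3LYP-D3(BJ)/def2-SVP in the gas phase, energies are told in electronic energy and a barrier is measured from the complex of the two partners, save where something else is named. Over the full path the calculation has a -86.4 kcal/mol reaction energy between the minima at the two ends of the path, in electronic energy at B3LYP-D3(BJ)/def2-TZVP//B3LYP-D3(BJ)/def2-SVP in the gas phase. On the geometries optimised at B3LYP-D3(BJ)/def2-SVP, the saddle point's and those of the minima on both sides, the barrier in electronic energy above the complex of the two partners in the gas phase comes to 5.3 kcal/mol at B3LYP-D3(BJ)/def2-SVP, 6.2 kcal/mol at B3LYP/6-31G(d), 4.0 kcal/mol at PBE0-D3(BJ)/def2-SVP, 8.7 kcal/mol at ωB97X-D/6-311+G(d,p) and 6.2 kcal/mol at B3LYP-D3(BJ)/def2-TZVP. The blind forecast of 8.0 kcal/mol for the barrier in electronic energy above the complex of the two partners at B3LYP-D3(BJ)/def2-TZVP//B3LYP-D3(BJ)/def2-SVP in the gas phase turned out 1.8 kcal/mol too high, which counts as a hit.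

Next comes the geometry at the transition state. The optimised structure has C3-C6 at 2.32 Å at the transition state. The forecast of 2.45 Å for C3-C6 turned out 0.13 Å too long, which counts as a hit. The other new bond comes in with C5-C1 at 2.79 Å. The forecast of 2.25 Å for C5-C1 turned out 0.54 Å too short. The guess that C5-C1 would be the shorter new bond, with C3-C6 trailing, did not hold. For scale, the path ends with C3-C6 at 1.47 Å at the product end of the path and C5-C1 at 1.51 Å.

The bonding itself comes next. By bond order is meant the Wiberg bond order in the IAO basis, by charge the IAO charge, at B3LYP-D3(BJ)/def2-SVP. The new bonds carry C3-C6 with a bond order of 0.24 at the transition state and C5-C1 with a bond order of 0.12. The old framework shows C6-C1 with a bond order of 2.58 and C5-N2 with a bond order of 1.52. On charge, partner A has given up 0.21 e of charge at the transition state, and partner B has taken up 0.21 e of charge at the transition state. Along the path C3-C6 changes before C5-C1, and along the path the bonds change in one stage. The forming ring shows a synchronicity of 0.68 at the transition state. C3-C6 has covered 21% of the way to its product bond order at the transition state, and C5-C1 has covered 11% of the way to its product bond order. On average the two forming bonds stand at 16% of their change in bond order. On its place along the path, the blind forecast that the transition state would be early holds: this is an early transition state. For steps of this kind the more reliable ωB97M-V/def2-TZVP puts the reaction energy about 10 kcal/mol lower than B3LYP-D3(BJ)/def2-TZVP does, which would make it about -96 kcal/mol for this step. ωB97M-V/def2-TZVP also gives this step a barrier of 8.9 kcal/mol, though there it is not clearly the better level.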